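Bonds to make and break in `C=[N:5][C:2](=C)[N:4]=[C:6](N)N>>C=[N:5][C:6](N)(N)[N:4]=[C:2]=C`: C6-N5 to make, C2-N5 to break. A carbon-nitrogen bond forms, a carbon-nitrogen bond breaks, a carbon-nitrogen single bond becomes a double bond and a carbon-nitrogen double bond becomes a single bond: this step and the other members of its class, steps that start from one molecule, taken from a public data set and computed anew, share this pattern of bonds. The sorting looks at the changing bonds and at which of them share an atom, at nothing beyond in the molecule; the members hold up to 10 non-hydrogen atoms.

The reactant is an open chain with C2 at its centre. C2 carries a terminal methylene on a double bond, and single bonds to two nitrogens, N5 and N4. N5 is an imine nitrogen with a methylene end of its own on a double bond. N4 is double-bonded to C6, and C6 bears two amino groups, a guanidine unit with N4 as its substituted nitrogen. C2 and C6 are both neighbours of N4, and N5 starts out joined to C2 alone. The step carries N5, with its methylene end, from C2 over to C6, the carbon on the far side of N4. At the saddle point the reacting atoms C2, N4, C6 and N5 form a ring of four atoms. C6-N4 drops to a single bond and C2-N4 rises to a double bond. The product is a ketenimine: C2 now bears two double bonds, to N4 and to its methylene, and C6 bears four single bonds, to its two amino groups, N4 and N5.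

Barriers from the minimum at the reactant end of the path, in electronic energy, in the gas phase, on geometries optimised at B3LYP-D3(BJ)/def2-SVP. From B3LYP-D3(BJ)/def2-SVP to ωB97M-V/def2-TZVP this step's barrier goes from 70.0 kcal/mol to 67.1 kcal/mol: by -2.9 kcal/mol. Over 116 steps of the class, computed alike, that change has a median of -1.3 kcal/mol; its middle eight tenths run from -3.4 kcal/mol to +0.4 kcal/mol: this step lies inside that span. The class's median move, -1.3 kcal/mol, is smaller than the allowance, so it is the allowance that counts; take the barrier at B3LYP-D3(BJ)/def2-SVP of a next step computed alike and add the median of its class; the barrier at ωB97M-V/def2-TZVP should lie within 2.1 kcal/mol of that: it held in eight of ten or more of these steps. Taken as it is, this step's barrier at B3LYP-D3(BJ)/def2-SVP misses the one at ωB97M-V/def2-TZVP by 2.9 kcal/mol; once the median is added the distance is 1.6 kcal/mol (the sum: 68.7 kcal/mol): within the allowance. The 116 steps counted include this step.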